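`CC[C:6]([C+](C(F)(F)F)[CH:8]=[CH2:5])=[CH2:2]`

Which bonds have to be made and broken among C2, C5, C6 and C8 in `CC[C:6]([C+](C(F)(F)F)[CH:8]=[CH2:5])=[CH2:2]>>CC[C:6]1=C(C(F)(F)F)[CH+:8][CH2:5][CH2:2]1`?

The step drawn here, read from left to right, is a 4 pi electrocyclic ring closure of a pentadienyl cation.

One new bond has to be made: C5-C2, between the two methylene ends of the reactant. C5-C8 and C6-C2 are drawn double in the reactant, and each drops to a single bond in the product. No pair of bonded atoms comes apart in the step.

What is the reactant? It is a cation with an open chain of five carbons, running C2, C6, the unlabelled central carbon, C8 and C5. The central carbon carries the formal positive charge and is bonded to both C6 and C8.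

What sits at the reacting atoms? C2 and C5 each bear two hydrogens, and C8 bears one. C6 bears the ethyl group, and the central carbon bears the trifluoromethyl group. These two substituted carbons are neighbours in the chain.

What is new in the product? A five-membered carbocycle now stands where the open chain stood, closed by C5-C2, and C2 and C5 are now ring methylene groups. A double bond joins C6 to the carbon with the trifluoromethyl group, and the formal positive charge stands on C8, which keeps its one hydrogen.

On geometries from B3LYP-D3(BJ)/def2-SVP throughout: electronic energies in the gas phase, with barriers from the reactant at its lowest located minimum.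

1.4 kcal/mol at B3LYP/def2-SVP, 1.1 kcal/mol at B3LYP-D3(BJ)/def2-SVP: this step's barrier moves by -0.3 kcal/mol between the two.

The 87 steps of its class computed alike show -1.2 kcal/mol in the median for that change, eight of ten between -2.3 kcal/mol and -0.2 kcal/mol: this step lies inside that span.

In eight of ten or more of these steps the class's median, added to the barrier at B3LYP/def2-SVP, gave the barrier at B3LYP-D3(BJ)/def2-SVP to within 1.1 kcal/mol: on a next step of the class computed alike allow for that much.

This step's own sum, 0.2 kcal/mol, misses its barrier at B3LYP-D3(BJ)/def2-SVP by 0.9 kcal/mol: within the allowance; without the median added the miss is 0.3 kcal/mol; this step is itself among the 87 steps counted.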